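`COC/[CH:4]=[CH:9]/[CH:7]=[CH:1]\[CH:8]=[CH2:5]`

A methoxymethyl group sits on C4, one terminus of the open chain in `COC/[CH:4]=[CH:9]/[CH:7]=[CH:1]\[CH:8]=[CH2:5]>>COC[C@@H:4]1[CH2:5][CH:8]=[CH:1][CH:7]=[CH:9]1`, and the opposite terminus, C5, is a bare methylene end. The step drawn here, read from left to right, is a 6 pi electrocyclic ring closure.

The reactant `[CH2:5]=[CH:8]/[CH:1]=[CH:7]\[CH:9]=[CH:4]\COC` is an open-chain triene. Its six chain carbons, C4, C9, C7, C1, C8 and C5, make up one unbranched run, with double bonds drawn at C9-C4, C1-C7 and C5-C8 and single bonds drawn at C7-C9 and C8-C1. C9, C7, C1 and C8 each bear one hydrogen, C5 bears two, and C4 bears one hydrogen and the substituent. That substituent is joined to C4 through its methylene carbon, which leads on to an ether oxygen and then a methyl group. The oxygen thus stands one carbon away from C4, outside the run of six, and none of the bonds of the substituent changes. The drawing also fixes two double-bond geometries: C9 and C8 lie on the same side of C1-C7, whereas the methoxymethyl group and C7 lie on opposite sides of C9-C4.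

One new single bond is needed: C5-C4 forms, joining the two termini, and no bond breaks. C9-C4 drops to a single bond. C1-C7 drops to a single bond. C5-C8 drops to a single bond. C7-C9 rises to a double bond. C8-C1 rises to a double bond. The product `COC[C@H:4]1[CH:9]=[CH:7][CH:1]=[CH:8][CH2:5]1` has a new six-membered carbon ring, closed by C5-C4, in which C4 is a saturated stereocentre bearing one hydrogen and the methoxymethyl group, and C5 is a ring methylene.

Gas phase, electronic energies, barriers from the reactant at its lowest located minimum; the geometries come from B3LYP-D3(BJ)/def2-SVP. Between B3LYP/def2-SVP and B3LYP-D3(BJ)/def2-SVP this step's barrier moves by -4.2 kcal/mol: from 31.9 kcal/mol to 27.7 kcal/mol. For that change the class's median is -1.5 kcal/mol over 171 steps computed alike; eight of ten lie between -3.3 kcal/mol and -1.0 kcal/mol; this step lies under the lower end of that span. What to allow for on a next step of this class computed alike: 1.8 kcal/mol around the barrier at B3LYP/def2-SVP with the class's median added, as in eight of ten or more of these steps. For this step the sum did not come within the allowance: 30.4 kcal/mol, 2.7 kcal/mol from its barrier at B3LYP-D3(BJ)/def2-SVP; without the median added the miss is 4.2 kcal/mol; this step is itself among the 171 steps counted.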